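Note to self, starting with what hangs on the reacting atoms in `COC(=O)[N-:3]/[N+:7](C)=[N:6]/C.C[Se][CH:2]=[CH2:4]>>COC(=O)[N:3]1[N:7](C)[N:6](C)[CH2:4][C@H:2]1[Se]C`. N3 carries the methoxycarbonyl group, with the carbonyl carbon right next to it, and N3 is drawn with the negative formal charge. N7, the middle nitrogen, carries a methyl group and the positive formal charge. N6 carries a methyl group as well and is drawn with a double bond to N7. On the other molecule, C2 carries a methylselanyl group and one hydrogen, with the selenium directly on the alkene carbon. C4 is the methylene end: two hydrogens, no substituent. Each partner thus has two different ends: ester against methyl on the nitrogen chain, selenium against hydrogen on the alkene.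

The step drawn here, read from left to right, is a 1,3-dipolar cycloaddition of an azimine to an alkene.

Now the step, atom by atom. The azimine `C/[N:6]=[N+:7](\C)[N-:3]C(=O)OC` brings the chain N3, N7, N6, and the alkene `[CH2:4]=[CH:2][Se]C` brings C2 and C4. Two bonds form. N6-C4 forms, and N3-C2 forms in the same step. Nothing drawn breaks outright. N6-N7 drops to a single bond. C4-C2 drops to a single bond as well. N7-N3 is drawn single on both sides of the arrow.

Keep the pairing straight, since it is easy to flip when redrawing. The methyl-bearing N6 ends up on the methylene carbon C4, and the ester-bearing N3 ends up on the selenium-bearing C2. The product is `COC(=O)[N:3]1[C@H:2]([Se]C)[CH2:4][N:6](C)[N:7]1C`, a neutral ring of five atoms: three nitrogens in a row, then two carbons. Both formal charges of the azimine are gone from it. Walking round the ring: N3 holds the methoxycarbonyl group, N7 and N6 each hold their methyl group, C4 is a methylene, and C2 holds the methylselanyl group and one hydrogen. C2 therefore has nitrogen and selenium on the same carbon, and the product is drawn with a defined configuration there. All the substituents stay where they started, and the only new connections are the two named above.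

At the saddle point the reacting atoms N3, N7, N6, C4 and C2 form a ring of five atoms, and the shape is exo.

A bond's progress is the share made of its change in Wiberg bond order from end to end of the path; the energies, electronic, in the gas phase, at B3LYP-D3(BJ)/def2-SVP, count from the complex of the two partners. 18.5 kcal/mol is the barrier, -26.1 kcal/mol the reaction energy. The saddle point in numbers: N6-C4 1.98 Å (bond order 0.46) and N3-C2 2.45 Å (bond order 0.24). The 45 steps of its class, computed alike, have a median of 39% for how far the two forming bonds have come at the saddle point, and eight of ten lie between 35% and 41%; here it is 35% on the mean: this step lies at the lower edge of that span, within a point of its end. Halved at the median of their reaction energies, -26.9 kcal/mol, these steps show a median of 38% at the saddle points of the more downhill half and of 40% in the other half: in this class the bonds have come less far at the saddle points of the more downhill steps; this step is of the less downhill half. Three classes computed alike, in the order of their median reaction energies, each with that median and with the median of how far the bonds have come at its saddle points: a Diels-Alder reaction, 3,848 steps: -34.9 kcal/mol, 35%; this step's class, 45 steps: -26.9 kcal/mol, 39%; a [2+2] cycloreversion of a beta-lactam to an alkene and an isocyanate, 34 steps: +13.8 kcal/mol, 66%. On a next step of this step's class allow for 4 points to either side of the class's median: eight of ten or more of its steps lie within that; less far the more downhill that next step is.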